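The structure `Fc1ccc(C(CCC[N:5]2[CH2:3][CH2:2][CH:7]([N:6]3CCc4ccccc43)[CH2:1][CH2:4]2)c2ccc(F)cc2)cc1` opens at a methine carbon bearing a pair of para-fluorophenyl rings. From that carbon a chain of methylene groups runs to N5, the ring nitrogen of a piperidine. Across the ring, C7 carries N6, the nitrogen of an indoline, whose nitrogen-containing ring is fused to a benzene ring. The step is a piperidine ring moving out of its chair. The folding path is C4-C1-C7-C2-C3-N5, with the chain attached at N5 and the indoline attached at C7, while the fluorophenyl rings lie outside the ring at the far end of the chain. Energies and geometries stem from a neural network potential named OrbMol v2. The drawing leaves several questions open. Does N6 stand axial or equatorial on C7? Which shapes do the two ends of the path take? Does the pyramid at N5 change along the way? How far does the ring pucker? How much energy does the passage cost? N6 on C7 is equatorial in the starting chair. From the chair the ring goes over to a twist-boat. The sum of the three bond angles at N5 reads 347° at the saddle point, against about 345° in the chair and about 340° in the twist-boat. The potential approximates ωB97M-V with def2-TZVPD. The ring's puckering amplitude moves from 0.53 Å through 0.52 Å at the saddle point to 0.72 Å. Barriers start from the starting form, as gas-phase electronic energy. The path crosses a saddle point 9.4 kcal/mol above the start. The path was followed from a single initial conformer. Counted from the start, the final form is 4.9 kcal/mol higher. The twist-boat then faces a return barrier of 4.5 kcal/mol. This is the first leg of a ring inversion; the way on to the other chair was not computed.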